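Exam question: what does one change of group on the aldehyde do to the barrier and the transition state of its ring-forming reaction with a diene?

The single change lies in the aldehyde, which is `O=CCF` in the fluoro member and `O=CCC(F)F` in the difluoromethyl member. Both aldehydes react with the diene `C=C(C)C(=C)OC`, and the difluoromethyl member is drawn as `CO[C:3]([C:4](C)=[CH2:5])=[CH2:1].FC(F)C[CH:8]=[O:6]>>CO[C:3]1=[C:4](C)[CH2:5][O:6][C@H:8](CC(F)F)[CH2:1]1`. The carbon attached to C8 carries a fluorine in the fluoro member and a difluoromethyl group in the other member. The varied group therefore stands one carbon away from C8, a reacting atom, and the diene stays untouched.

In both members, two bonds form, C1-C8 and C5-O6, and they close a six-membered ring made of C1, C3, C4, C5, O6 and C8. In the drawn product, C3-C4 rises to a double bond, while C1-C3, C4-C5 and C8-O6 each drop to a single bond.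

Three questions are open. What does the change do to the barrier? What happens to the two new bonds at the transition state? Where does the step end?

For the energies, unless the sentence names something else, read every energy as electronic energy at ωB97M-V/def2-TZVP on geometries from B3LYP-D3(BJ)/def2-SVP in the gas phase and every barrier as measured from the separated molecules. The members are compared by their exo transition states, and the endo ones are left out. On the barrier, the answer is clear: going from the fluoro member to the difluoromethyl member raises the barrier in electronic energy above the separated molecules at ωB97M-V/def2-TZVP//B3LYP-D3(BJ)/def2-SVP in the gas phase by 1.3 kcal/mol, from 20.4 kcal/mol to 21.7 kcal/mol.

For the bonds, by bond order is meant the Wiberg bond order in the IAO basis, at B3LYP-D3(BJ)/def2-SVP. The varied group stands close to C8. The bond to examine is therefore C1-C8, with C5-O6 beside it. Which of these two has come further in each member? At the transition state of the fluoro member, C1-C8 is further along than C5-O6. At the transition state of the difluoromethyl member, C5-O6 is less advanced than C1-C8. Member against member, the two members are about the same in the mean share of their change in bond order that the two forming bonds have made, the share of its change in bond order that C1-C8 has made and the share of its change in bond order that C5-O6 has made, all at the transition state.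

How evenly do the two bonds form? The synchronicity at the transition state of the difluoromethyl member, 0.63, is larger than that at the transition state of the fluoro member, 0.57. And where on the path does the saddle point stand? The transition state is central in both members.

Where does the step end? The reaction energy in electronic energy between the separate, relaxed molecules of the two sides at ωB97M-V/def2-TZVP//B3LYP-D3(BJ)/def2-SVP in the gas phase for the fluoro member, -26.9 kcal/mol, and that for the difluoromethyl member, -27.6 kcal/mol, are about the same.

How does the barrier look at the level of the geometries? The barrier in electronic energy above the separated molecules at B3LYP-D3(BJ)/def2-SVP in the gas phase for the fluoro member, 13.8 kcal/mol, and that for the difluoromethyl member, 14.5 kcal/mol, are about the same.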